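The question is how high the barrier of the step `C(C[N:1]1C[C@@H](SC2[C@@H]([C@@H]3[C@@H]([C@@H](C)O)C(=O)N3C=2C(O)=O)C)C[C@H]1c1noc(c1)CO)C[CH2:6][Br:5]>>[C@H]12[C@@H](C)C(S[C@H]3C[C@H]([N+:1]4(CCC[CH2:6]4)C3)c3cc(CO)on3)=C(C(O)=O)N1C(=O)[C@@H]2[C@H](O)C.[Br-:5]` lies and how long the two changing bonds are at the saddle point.

The forecaster could see the structures and the bonds that change, and it could see no number of the calculation. In the reactant, N1 is a ring nitrogen with a chain of four carbons, and the terminal carbon of that chain, C6, carries Br5. N1-C6 forms and C6-Br5 breaks. The drawn product holds a new five-membered ring and a formal positive charge, beside a bromide anion. What happens here is a displacement of bromide by an amine of the same chain, which closes a ring.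

The forecaster reasoned that a neutral molecule would give a cation and an anion here. It expected this charge separation to cost energy in the gas phase. The tether was expected to hold the nitrogen lone pair close to C6. It reasoned that only a few rotors would be frozen. The forecaster thought the nitrogen fairly basic. A primary carbon and a good leaving group should lower the barrier further. It judged that ring closure would force the angle of attack at C6 somewhat away from linear at a tolerable cost. From these points the forecaster concluded with one figure for the barrier. The forecaster reasoned that charge would have to develop substantially before the system turned over. It expected C6-Br5 to be strongly stretched at the transition state. It expected N1-C6 to be fairly short there but clearly longer than the final bond.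

The neural network potential OrbMol v2 gave energies and geometries. Energies are gas-phase free energy (low modes after Grimme, at 298 K and 1 atm), counted from the minimum on the reactant side.

For this step the computation returns a barrier of 36.7 kcal/mol. The blind guess of 22.0 kcal/mol for the barrier proved 14.7 kcal/mol too low. The two sides of the step are separated by a reaction energy of 12.4 kcal/mol, from the first minimum to the last, with the products still together as an ion pair. The path was traced from one starting conformer.

Now the two bonds. GFN2-xTB gave the bond orders, of Wiberg's kind. The saddle point has N1-C6 with a bond order of 0.36 in the transition structure and C6-Br5 with a bond order of 0.52.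

The breaking bond comes next in the comparison of lengths. The reactant has C6-Br5 of length 1.96 Å at the path's start. The saddle point has a C6-Br5 separation of 2.53 Å at the saddle point. The forecast of 2.60 Å for C6-Br5 proved 0.07 Å too long.

The forming bond remains. The product has N1-C6 at 1.51 Å at the product end of the path. The saddle point has an N1-C6 separation of 1.97 Å at the saddle. The guess of 2.05 Å for N1-C6 turned out 0.08 Å too long. The potential imitates ωB97M-V/def2-TZVPD. The reaction energy is uphill only because nothing solvates the ions in the gas phase: in a polar solvent such a ring closure runs downhill, to the ammonium salt.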